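`FC(F)/[CH:9]=[CH:2]/[CH2:6][SiH3:8]>>FC(F)[C@@H:9]([CH:2]=[CH2:6])[SiH3:8]`

`FC(F)(F)c1ccc(/[CH:9]=[CH:2]/[CH2:6][SiH3:8])cc1>>FC(F)(F)c1ccc([C@@H:9]([CH:2]=[CH2:6])[SiH3:8])cc1`

The two reactions drawn here belong to one class: read from left to right, each is a 1,3-silyl shift of an allylsilane.

One change separates the two structures: the group on C9. The difluoromethyl member has a difluoromethyl group there, a carbon bearing two fluorines and one hydrogen. The 4-(trifluoromethyl)phenyl member has a benzene ring there, bound to C9 through one ring carbon, with a trifluoromethyl group on the ring carbon para to that one. In both members the varied group sits directly on C9, an atom that gains a bond in this step. The rest of each reactant is the same allyl unit: C9 is double-bonded to C2, C2 is singly bonded to the methylene carbon C6, and C6 carries the silyl group through Si8, a silicon with three hydrogens. In both reactions Si8-C9 forms and Si8-C6 breaks, in the same step. C2-C9 drops to a single bond, and C6-C2 rises to a double bond. The bonds inside the varied group stay as drawn. Each product has Si8 on C9, and C9 now holds four different groups: silyl, hydrogen, the varied group and a vinyl unit, with C2 double-bonded to the terminal methylene C6. Each product is again an allylsilane.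

The zero of both barriers is the reactant at its lowest located minimum; two barriers that lie 1.0 kcal/mol or less apart count as too close to call; every barrier below is an electronic energy in the gas phase; both levels are asked on one set of geometries, optimised at B3LYP-D3(BJ)/def2-SVP.

At B3LYP/def2-SVP the calculation gives 50.9 kcal/mol for the difluoromethyl member and 49.7 kcal/mol for the 4-(trifluoromethyl)phenyl member: the 4-(trifluoromethyl)phenyl member has the lower one, by 1.2 kcal/mol.

At B3LYP-D3(BJ)/def2-SVP, the difluoromethyl member has a barrier of 49.5 kcal/mol and the 4-(trifluoromethyl)phenyl member one of 47.5 kcal/mol: the two lie 2.0 kcal/mol apart, and the 4-(trifluoromethyl)phenyl member has the lower barrier.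

Between B3LYP/def2-SVP and B3LYP-D3(BJ)/def2-SVP the two barriers move by -1.4 kcal/mol (the difluoromethyl member) and -2.2 kcal/mol (the 4-(trifluoromethyl)phenyl member); taken as the 4-(trifluoromethyl)phenyl member's barrier less the difluoromethyl member's, the gap is -1.2 kcal/mol at B3LYP/def2-SVP and -2.0 kcal/mol at B3LYP-D3(BJ)/def2-SVP, a move of 0.8 kcal/mol.

Taking the counted pairs of the class together, 245 pairs of 186 reactions, 2.0 kcal/mol is the median size of a barrier's move and 0.4 kcal/mol that of a gap's; eight of ten gaps move by 0.8 kcal/mol or less; of the 158 pairs whose gap is called at B3LYP/def2-SVP, the order is kept at B3LYP-D3(BJ)/def2-SVP by 145, turned round by none and too close to call for 13; the count holds this pair too.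

Should a further pair of this class come up, the gap at B3LYP/def2-SVP stands for the gap at B3LYP-D3(BJ)/def2-SVP, give or take 0.8 kcal/mol in eight cases of ten; a barrier by itself moves by 2.0 kcal/mol in the median, at least twice as far as a gap (0.4 kcal/mol); what is counted is how the change of level carries through a pair, not the error of either level.

This pair's gap moves by 0.8 kcal/mol, within the 0.8 kcal/mol that eight of ten keep; the order of the two holds, with the 4-(trifluoromethyl)phenyl member the lower at B3LYP/def2-SVP as at B3LYP-D3(BJ)/def2-SVP.

How often such an estimate holds was counted on some computed cases of the class; for further cases it may hold less often.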